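Left side first. In `CCC[C:3]1=[CH:5]CCC1`, C3 carries the propyl chain and one ring methylene and is double-bonded to C5, which carries one hydrogen and the next ring methylene; the ring has five members. In `[CH:9]#[N+:1][NH-:2]`, C9 carries one hydrogen, N1 in the middle has the formal plus charge and no hydrogen, and N2 at the other end carries one hydrogen and the formal minus charge. Full step as drawn: `[CH:9]#[N+:1][NH-:2].CCC[C:3]1=[CH:5]CCC1>>CCC[C@@:3]12CCC[C@@H:5]1[CH:9]=[N:1][NH:2]2`.

The step drawn here, read from left to right, is a 1,3-dipolar cycloaddition of a nitrile imine to an alkene.

Two bonds form, C9-C5 and N2-C3, and C5-C3 drops to a single bond. A new ring of C9, N1, N2, C3 and C5 closes onto the old one, and the two rings share C5-C3. The propyl chain stays on C3, which ends up with no hydrogen, while C5 keeps its one.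

What would one expect from these structures? The forecaster reasoned that the dipole would bend only slightly at the saddle point. It reasoned that the distortion cost would be shared between the two molecules, and it judged that this would hold the barrier down. The forecaster expected the step to trade the dipole's triple-bond character and the double bond of the alkene for two new single bonds plus a carbon-nitrogen double bond. The forecaster reasoned that the parent nitrile imine would be a high-energy, poorly stabilized dipole, so the step should run strongly downhill. Fusing the new ring onto the cyclopentane should temper that somewhat, and so should making C3 quaternary.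

Convention for these notes: what follows is electronic energy at ωB97M-V/def2-TZVP on geometries from B3LYP-D3(BJ)/def2-SVP in the gas phase, with each barrier counted from the separated molecules, wherever nothing else is named. The climb to the saddle point comes out as a barrier of 8.6 kcal/mol above the separated molecules, in electronic energy at ωB97M-V/def2-TZVP//B3LYP-D3(BJ)/def2-SVP in the gas phase. The blind forecast of 13.0 kcal/mol for the barrier in electronic energy above the separated molecules at ωB97M-V/def2-TZVP//B3LYP-D3(BJ)/def2-SVP in the gas phase lies 4.4 kcal/mol over the calculated value.

Now the kinds of energy, one at a time, starting from that bare electronic value. Zero-point energy is the vibrational energy that a molecule keeps even in its lowest state. With that term included, the calculation gives a barrier of 9.8 kcal/mol above the separated molecules, in electronic energy with zero-point energy at ωB97M-V/def2-TZVP//B3LYP-D3(BJ)/def2-SVP in the gas phase. Next along comes a barrier of 9.3 kcal/mol above the separated molecules, in enthalpy at ωB97M-V/def2-TZVP//B3LYP-D3(BJ)/def2-SVP in the gas phase. Moving on to free energy, the harmonic treatment yields a barrier of 21.5 kcal/mol above the separated molecules, in free energy (harmonic, 1 atm) at ωB97M-V/def2-TZVP//B3LYP-D3(BJ)/def2-SVP in the gas phase. Treating the low modes after Grimme yields a barrier of 21.7 kcal/mol above the separated molecules, in free energy (low modes after Grimme, 1 atm) at ωB97M-V/def2-TZVP//B3LYP-D3(BJ)/def2-SVP in the gas phase. Switching the standard state brings a barrier of 19.6 kcal/mol above the separated molecules, in free energy (harmonic, 1 M) at ωB97M-V/def2-TZVP//B3LYP-D3(BJ)/def2-SVP in the gas phase. The same switch with the Grimme treatment brings a barrier of 19.8 kcal/mol above the separated molecules, in free energy (low modes after Grimme, 1 M) at ωB97M-V/def2-TZVP//B3LYP-D3(BJ)/def2-SVP in the gas phase.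

Now where the step leads. The path has a -58.4 kcal/mol reaction energy between the minima at the two ends of the path, in electronic energy at B3LYP-D3(BJ)/def2-SVP in the gas phase. The same path has a -65.0 kcal/mol reaction energy between the minima at the two ends of the path, in electronic energy at ωB97M-V/def2-TZVP//B3LYP-D3(BJ)/def2-SVP in the gas phase. The step has a -69.4 kcal/mol reaction energy between the separate, relaxed molecules of the two sides, in electronic energy at ωB97M-V/def2-TZVP//B3LYP-D3(BJ)/def2-SVP in the gas phase. The blind forecast of -62.0 kcal/mol for the reaction energy in electronic energy between the separate, relaxed molecules of the two sides at ωB97M-V/def2-TZVP//B3LYP-D3(BJ)/def2-SVP in the gas phase lies 7.4 kcal/mol over the calculated value.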